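What happens to the bonds in `C/[C:4](O)=[C:2](/O)[C:5](=[O:6])[NH2:8]>>C[C@@:4](O)([C:2](O)=[C:5]=[O:6])[NH2:8]`, and what does its barrier come to?

C4-N8 is the bond to make and C5-N8 is the bond to break, and this one step does both. Steps of two public data sets, computed anew, with the same pattern of forming, breaking and order-changing bonds between the same elements make up its class.

Take the reactant atom by atom. It is a chain of four carbons with an amide at one end. C5 is the amide carbon: it carries the carbonyl oxygen O6, the amino nitrogen N8 and a bond to C2. C2 and C4 are joined by a double bond, and the middle of the chain is an enediol. C2 bears a hydroxyl group and C5, while C4 bears a hydroxyl group and the methyl group. N8 bears two hydrogens and is bonded to no carbon but C5. The reactant has no ring and no formal charge.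

The nitrogen has to pass from C5 to C4, and C2 stands between those two carbons. N8 keeps both its hydrogens, each hydroxyl group stays on its carbon, and no hydrogen changes its atom.

Two further bonds change in order. C2-C4 drops to a single bond. C2-C5 rises to a double bond. C5-O6 is drawn as a double bond on both sides of the arrow. At the saddle point, C2, C4, C5 and N8 form a ring of four atoms, with C5-O6 outside it.

The product is a ketene: C2, C5 and O6 now form a chain of two double bonds, with the hydroxyl group still on C2. C4 is a saturated stereocentre bearing the methyl group, a hydroxyl group, N8 and C2.

Gas phase, electronic energies, barriers from the minimum at the reactant end of the path; the geometries come from B3LYP-D3(BJ)/def2-SVP. The barrier of this step: 55.2 kcal/mol at B3LYP/def2-SVP; 55.1 kcal/mol at B3LYP-D3(BJ)/def2-SVP; the move, -0.1 kcal/mol. Its class, 181 steps computed alike, has a median of -0.4 kcal/mol for that change, with eight of ten from -1.1 kcal/mol to +0.1 kcal/mol: this step lies inside that span. A small median move, -0.4 kcal/mol: what counts on a next step of this class computed alike is the allowance, 0.7 kcal/mol around the barrier at B3LYP/def2-SVP with the median added: it held in eight of ten or more of these steps. For this step too the sum came within the allowance: 54.8 kcal/mol, 0.3 kcal/mol from its barrier at B3LYP-D3(BJ)/def2-SVP; taken as it is, the barrier at B3LYP/def2-SVP misses that at B3LYP-D3(BJ)/def2-SVP by 0.1 kcal/mol; this step is one of the 181 steps counted.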